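In `O=[C:7]=[CH:1]Br.FC(F)C[CH:2]=[O:6]>>O=[C:7]1[C@H:1](Br)[C@H:2](CC(F)F)[O:6]1` the bonds to be made are C1-C2 and C7-O6, and the bonds that drop to a single bond are C1-C7 and C2-O6. As drawn, from left to right, this step is a [2+2] cycloaddition of a ketene with a carbonyl compound to a beta-lactone.

The ketene `O=[C:7]=[CH:1]Br` has a central carbon, C7, that carries two double bonds, one to C1 and one to an oxygen atom without a label. C1 stands at the end of this unit and bears a bromine atom and a hydrogen atom. The carbonyl compound `FC(F)C[CH:2]=[O:6]` is an aldehyde. Its carbonyl carbon, C2, bears a hydrogen atom and a methylene group, and that methylene group carries a difluoromethyl group. O6 is the aldehyde oxygen, bonded to C2 alone. Neither molecule contains a ring, and neither carries a formal charge. The unlabelled oxygen on C7 stays doubly bonded to it in the product as drawn, and the carbon-bromine bond and both carbon-fluorine bonds stand unchanged on both sides of the reaction.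

The product `O=[C:7]1[C@H:1](Br)[C@H:2](CC(F)F)[O:6]1` contains a new four-membered ring of C1, C2, O6 and C7, closed by the C1-C2 and C7-O6 bonds. In this ring C1 bears the bromine and a hydrogen atom, C2 bears a hydrogen atom and the side chain that ends in the difluoromethyl group, and C7 bears the carbonyl oxygen. The drawing gives C1 and C2 each a defined configuration.

Electronic energies in the gas phase, barriers from the separated molecules; both levels on geometries from B3LYP-D3(BJ)/def2-SVP. +2.8 kcal/mol: by so much this step's barrier moves from B3LYP-D3(BJ)/def2-SVP, 14.2 kcal/mol, to B3LYP-D3(BJ)/def2-TZVP, 17.0 kcal/mol. Eight of ten of the 357 steps of its class computed alike show a move between +2.2 kcal/mol and +4.1 kcal/mol, with a median of +3.0 kcal/mol: this step lies inside that span. What to allow for on a next step of this class computed alike: 1.1 kcal/mol around the barrier at B3LYP-D3(BJ)/def2-SVP with the class's median added, as in eight of ten or more of these steps. This step's own sum, 17.2 kcal/mol, misses its barrier at B3LYP-D3(BJ)/def2-TZVP by 0.2 kcal/mol: within the allowance.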